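`CO[C@@H:8]1[C:7](=O)[CH:1]=[C:6]1CC(C)C>>CO/[CH:8]=[C:6](/CC(C)C)[CH:1]=[C:7]=O`

`CO[C@@H:8]1[C:7](=O)[CH:1]=[C:6]1O[Si](C)(C)C>>CO/[CH:8]=[C:6](/O[Si](C)(C)C)[CH:1]=[C:7]=O`

One class holds both reactions shown: taken from left to right as drawn, either one is an electrocyclic ring opening of a cyclobutenone to a vinylketene.

Single change: the isobutyl member has an isobutyl group on C6, and the trimethylsiloxy member has a trimethylsiloxy group there, bonded to C6 through its oxygen. Left-hand side of each reaction: a four-membered ring with one ketone and one ring double bond. Going round that ring: C1, C6, C8, C7. C7 is the ketone carbon, C1 carries a hydrogen and is double-bonded to C6, and C8 is a stereocentre with a methoxy group and a hydrogen on it. Right-hand side of each: an open chain running C8, C6, C1, C7, with the methoxy group at the C8 end and the ketene unit at the other end. Bond changes, for both reactions: C7-C8 breaks, which opens the ring. C6-C8 rises to a double bond, C1-C6 drops to a single bond, and C7-C1 rises to a double bond, so C7 has two double bonds on the right, one to C1 and one to its oxygen. The changed group sits directly on C6 on both sides: an atom whose bonds change, in C6-C8 and C1-C6, and next to C8, one end of the broken bond. On the right-hand side, C6 is an inner atom of the chain.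

Either member's reaction energy is a difference between the reactant and the product, each at its lowest located minimum: right-hand side less left-hand side; lower means further towards the negative; at 1.0 kcal/mol or less apart, two reaction energies are too close to call; what is compared throughout is the reaction energy at B3LYP-D3(BJ)/def2-SVP in the gas phase; reactants and products keep the structures optimised at B3LYP-D3(BJ)/def2-SVP, where their harmonic frequencies are computed as well; in the zero-point-corrected energy each molecule's electronic energy is raised by the zero-point energy of its harmonic vibrations.

Taken in electronic energy, the reaction energy is -4.8 kcal/mol in the isobutyl member's case and 3.7 kcal/mol in the trimethylsiloxy member's, so that the isobutyl member lies 8.5 kcal/mol lower.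

For the reaction energy in the zero-point-corrected energy the calculation returns -6.0 kcal/mol for the isobutyl member and 2.2 kcal/mol for the trimethylsiloxy member; the isobutyl member's reaction energy is the lower of the two, by 8.2 kcal/mol.

Run the trimethylsiloxy member's reaction forwards and the isobutyl member's backwards, on paper: the energy of that exchange is the trimethylsiloxy member's reaction energy less the isobutyl member's.

The step from electronic energy to the zero-point-corrected energy changes the reaction energy of the isobutyl member by -1.2 kcal/mol and that of the trimethylsiloxy member by -1.5 kcal/mol; the difference between the two changes by 0.3 kcal/mol, from +8.5 kcal/mol to +8.2 kcal/mol.

From 256 reactions of this class 275 pairs were formed and counted: signs aside, the median is 1.1 kcal/mol for a reaction energy's shift and 0.2 kcal/mol for a difference's change, and 0.4 kcal/mol bounds the change in eight pairs out of ten; of 198 pairs with a lower member in electronic energy, that member is still the lower in the zero-point-corrected energy in 193, the other one in none, and the call is too close in 5; that count includes this pair.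

On a further pair from this class, the difference in electronic energy serves as the estimate in the zero-point-corrected energy, to within 0.4 kcal/mol eight times out of ten; the lower member stays the lower in 193 of 198 pairs that can be ranked; the 0.2 kcal/mol of a difference compares with 1.1 kcal/mol for a reaction energy on its own: at least double; the accuracy of the harmonic treatment is not what these counts test.

The rule, applied to this pair, misses by 0.3 kcal/mol, within the 0.4 kcal/mol allowed; in electronic energy as in the zero-point-corrected energy, the lower reaction energy belongs to the isobutyl member.

How often such an estimate holds was counted on some computed cases of the class; for further cases it may hold less often.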